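Exam question: what is the barrier of the step below, and how does its value depend on the level of theory?

Start with the structures. In the azide `Clc1ccccc1[N:1]=[N+:9]=[N-:6]`, N1 carries the benzene ring, and a chlorine stands on the ring carbon next to the one bonded to N1; N9 is the central nitrogen and N6 the terminal one. In the alkyne `FC(F)(F)C[C:2]#[CH:5]`, C5 carries a hydrogen and C2 carries a methylene group, which bears the trifluoromethyl group. The whole step reads `Clc1ccccc1[N:1]=[N+:9]=[N-:6].FC(F)(F)C[C:2]#[CH:5]>>FC(F)(F)C[c:2]1[n:6][n:9][n:1](-c2ccccc2Cl)[cH:5]1`.

The step drawn here, read from left to right, is a 1,3-dipolar cycloaddition of an azide to an alkyne.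

The bonds N1-C5 and N6-C2 form. The drawn product holds a five-membered ring of three nitrogen and two carbon atoms.

The forecaster reasoned that both partners must bend strongly before the new bonds reach productive overlap. It thought the trifluoromethyl group too remote to conjugate, and it expected only a small inductive help from that group. The forecaster judged the ortho chlorine a minor perturbation as well. It concluded that the substituents would do little to lower the cost of the bending. The forecaster reasoned that the azide group and two pi bonds would be traded for a ring with two new sigma bonds. It expected the reaction energy to favour the product for that reason.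

Now the climb itself. Energies are given in electronic energy at ωB97M-V/def2-TZVP//B3LYP-D3(BJ)/def2-SVP in the gas phase and a barrier is counted from the separated molecules, unless something else is named. For this saddle point the calculation gives a barrier of 17.0 kcal/mol at ωB97M-V/def2-TZVP//B3LYP-D3(BJ)/def2-SVP in the gas phase, in electronic energy, above the separated molecules. The blind forecast of 22.0 kcal/mol for the barrier in electronic energy above the separated molecules at ωB97M-V/def2-TZVP//B3LYP-D3(BJ)/def2-SVP in the gas phase turned out 5.0 kcal/mol too high.

The next question is what other levels make of the same structures. Keeping the structures of the saddle point and of the minima on both sides as B3LYP-D3(BJ)/def2-SVP gave them, the barrier in electronic energy above the separated molecules in the gas phase is 12.3 kcal/mol at B3LYP-D3(BJ)/def2-SVP, 10.7 kcal/mol at B3LYP-D3(BJ)/6-31G(d), 15.9 kcal/mol at M06-2X/6-31G(d), 17.0 kcal/mol at ωB97X-D/6-311+G(d,p) and 17.0 kcal/mol at ωB97M-V/def2-TZVP. Taking the shifts in turn, set against B3LYP-D3(BJ)/def2-SVP, B3LYP-D3(BJ)/6-31G(d)//B3LYP-D3(BJ)/def2-SVP lowers the barrier, counted from the separated molecules, by 1.6 kcal/mol; both barriers are in electronic energy in the gas phase. Next, set against B3LYP-D3(BJ)/def2-SVP, M06-2X/6-31G(d)//B3LYP-D3(BJ)/def2-SVP raises the barrier, counted from the separated molecules, by 3.6 kcal/mol; both barriers are in electronic energy in the gas phase. Finally, set against B3LYP-D3(BJ)/def2-SVP, ωB97X-D/6-311+G(d,p)//B3LYP-D3(BJ)/def2-SVP raises the barrier, counted from the separated molecules, by 4.7 kcal/mol; both barriers are in electronic energy in the gas phase.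

That leaves where the step leads. The path ends with a reaction energy of -70.0 kcal/mol at ωB97M-V/def2-TZVP//B3LYP-D3(BJ)/def2-SVP in the gas phase, in electronic energy, between the minima at the two ends of the path. The same path carries a reaction energy of -66.8 kcal/mol at B3LYP-D3(BJ)/def2-SVP in the gas phase, in electronic energy, between the minima at the two ends of the path. The separated molecules show a reaction energy of -75.4 kcal/mol at ωB97M-V/def2-TZVP//B3LYP-D3(BJ)/def2-SVP in the gas phase, in electronic energy, between the separate, relaxed molecules of the two sides. The blind forecast of -62.0 kcal/mol for the reaction energy in electronic energy between the separate, relaxed molecules of the two sides at ωB97M-V/def2-TZVP//B3LYP-D3(BJ)/def2-SVP in the gas phase turned out 13.4 kcal/mol too high.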